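What can be trusted before any number is in hand? Only the drawing: `C1CC1[N+:7](=[CH2:8])[O-:5].C/[CH:9]=[N:2]/C>>C[C@H:9]1[O:5][N:7](C2CC2)[CH2:8][N:2]1C`. A ring of three carbons sits on N7, which also carries O5 and the formal positive charge. O5 bears the formal negative charge, and C8 is a bare methylene end. On the other molecule a methyl group sits on C9 and another on N2. Partner A is `[CH2:8]=[N+:7]([O-:5])C1CC1`, which bears O5, N7 and C8, and partner B is `C/[CH:9]=[N:2]/C`, which bears N2 and C9. The step drawn here, read from left to right, is a 1,3-dipolar cycloaddition of a nitrone to an imine.

Talk of how far a bond has come needs a yardstick: by bond order is meant the Wiberg bond order in the IAO basis, by charge the IAO charge, at B3LYP-D3(BJ)/def2-SVP. Two bonds form, C8-N2 and O5-C9, and a ring of five atoms closes through O5, N7, C8, N2 and C9. C8-N7 and N2-C9 each drop to a single bond. Does one new bond run ahead of the other, or do they grow in step? And where between the two ends of the path does the crossing point lie?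

The optimised transition state is endo, with a single imaginary frequency of 435i cm-1 and lengths of 2.04 Å for C8-N2 and 1.97 Å for O5-C9 at the transition state. At the other end of the path stand C8-N2 measuring 1.46 Å at the product end of the path and O5-C9 measuring 1.44 Å. Are lengths enough? Bond orders are the next thing to ask for. The bond order of C8-N2 at the transition state, 0.42, and that of O5-C9, 0.43, are about the same, and the two forming bonds have made 44% of their change in bond order on average at the transition state. Could one bond still be leading? O5-C9 and C8-N2 are about equally far along at the transition state, with a synchronicity of 0.98 at the transition state. Does that balance last along the whole path? Along the path O5-C9 and C8-N2 change together, and the path runs in one stage. What of the bonds that the drawing marks for change, and of N7-O5 beside them? The calculation finds C8-N7 with a bond order of 1.38 at the transition state, N2-C9 with a bond order of 1.45 and N7-O5 with a bond order of 1.13. Where does that place the structure between the two ends? This is a central transition state.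

Which pair of frontier orbitals lies closer in energy across the two partners? The gap from the HOMO of partner A to the LUMO of partner B at B3LYP-D3(BJ)/def2-SVP, 6.2 eV, is larger than the gap from the HOMO of partner B to the LUMO of partner A at B3LYP-D3(BJ)/def2-SVP, 5.9 eV.

Only now the energy, and the convention has to be plain: energies are given in electronic energy at ωB97M-V/def2-TZVP//B3LYP-D3(BJ)/def2-SVP in the gas phase, unless something else is named, and a barrier is counted from the separated molecules. How high is the barrier, and how much of the answer hangs on the method? With the saddle point and the minima on both sides kept as optimised at B3LYP-D3(BJ)/def2-SVP, the barrier in electronic energy above the separated molecules in the gas phase comes to 15.5 kcal/mol at B3LYP-D3(BJ)/def2-SVP, 23.2 kcal/mol at B3LYP/6-31G(d), 14.9 kcal/mol at B3LYP-D3(BJ)/6-31G(d), 20.4 kcal/mol at ωB97X-D/def2-TZVP and 18.2 kcal/mol at ωB97M-V/def2-TZVP. And where does the step end? The ring closes with a -24.7 kcal/mol reaction energy in electronic energy between the separate, relaxed molecules of the two sides at ωB97M-V/def2-TZVP//B3LYP-D3(BJ)/def2-SVP in the gas phase.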